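Two bonds have to break in `N#Cc1cccc([C@@H:4]2[CH:8]=[CH:5][CH2:3][S@@:9](=O)[O:1]2)c1>>N#Cc1cccc(/[CH:4]=[CH:8]\[CH:5]=[CH2:3])c1.O=[S:9]=[O:1]`: C3-S9 and C4-O1. The step drawn here, read from left to right, is a retro-hetero-Diels-Alder loss of sulfur dioxide from a sultine to a diene.

I start with the ring. Going round it I count C4, C8, C5, C3, S9 and O1, six members. C4 holds a hydrogen and a benzene ring, and that benzene ring has a cyano group meta to C4. C3 is a methylene. C8 and C5 share the one carbon-carbon double bond of the ring. S9 carries an oxygen outside the ring as well as O1. C4 and S9 are both drawn as stereocentres.

Now the bookkeeping. As drawn, no bond forms between atoms that were apart. Every new double bond lies along a link that is already there. C5-C8 drops to a single bond. C3-C5 rises to a double bond. C8-C4 rises to a double bond. O1-S9 rises to a double bond. So the ring comes apart into two fragments. One is a chain of four carbons, C3, C5, C8 and C4, with the aryl group on C4. The other is S9 with its two oxygens. The drawn diene has the aryl group and C5 cis across C8-C4. The reacting atoms form a ring of six atoms at the transition state, and its shape is endo.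

Two conventions come next. What follows is electronic energy at B3LYP-D3(BJ)/def2-SVP in the gas phase wherever nothing else is named, with each barrier counted from the minimum at the reactant end of the path. By bond order is meant the Wiberg bond order in the IAO basis.

Now I watch the two breaking bonds, C3-S9 and C4-O1. At 1% of the stretch of the path in which the bonds change the electronic energy at B3LYP-D3(BJ)/def2-SVP in the gas phase is 4.7 kcal/mol above the minimum at the reactant end of the path, with C3-S9 at 1.89 Å (bond order 0.79), C4-O1 at 1.47 Å (0.89).

Where does the transition state lie? The transition state comes at 45% of the stretch of the path in which the bonds change.

How high does it stand? The calculation gives a barrier of 20.6 kcal/mol in electronic energy above the minimum at the reactant end of the path at B3LYP-D3(BJ)/def2-SVP in the gas phase. Beside it stands a barrier of 26.4 kcal/mol in electronic energy above the minimum at the reactant end of the path at ωB97M-V/def2-TZVP//B3LYP-D3(BJ)/def2-SVP in the gas phase.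

How far have the two breaking bonds changed at that point? The two breaking bonds have made 56% of their change in bond order at the transition state, on average: by that measure (under 40% early, over 60% late) it is central; where it lies on the way, in per cent of the stretch, is another measure. The path has a single stage.

I go on along the path and check C3-S9 and C4-O1 again. At 50% of the stretch of the path in which the bonds change the electronic energy at B3LYP-D3(BJ)/def2-SVP in the gas phase is 20.4 kcal/mol above the minimum at the reactant end of the path, with C3-S9 at 2.29 Å (bond order 0.37), C4-O1 at 2.06 Å (0.30). At 50% of that stretch the path is not yet at its end: the energy there lies 12.5 kcal/mol above the minimum at the product end of the path. For the step as a whole I write down a reaction energy in electronic energy between the minima at the two ends of the path at B3LYP-D3(BJ)/def2-SVP in the gas phase that comes to 7.9 kcal/mol.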